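The groups at the reacting atoms can be read off the reaction as drawn: `COC(=O)[C:7]#[N+:3][S-:5].c1cc([C:1]2=[CH:9]CCC2)co1>>COC(=O)[C:7]1=[N:3][S:5][C@@H:9]2CCC[C@:1]12c1ccoc1`. As drawn, from left to right, this step is a 1,3-dipolar cycloaddition of a nitrile sulfide to an alkene.

The nitrile sulfide `COC(=O)[C:7]#[N+:3][S-:5]` is a chain of three reacting atoms, C7, N3 and S5, with a formal positive charge on N3 and a formal negative charge on S5. C7 carries the ester group, a methyl ester joined through its carbonyl carbon, and that group is the sole substituent of the chain. N3 has only its two chain neighbours, and S5 stands at the end of the chain with N3 as its single neighbour.

The alkene `[CH:9]1=[C:1](c2ccoc2)CCC1` is a cyclopentene, a five-membered carbocycle with a furan ring as its substituent. Its double bond joins C1 and C9. C1 carries the furan ring, attached through a ring carbon that is not adjacent to the furan oxygen, along with a methylene group of the carbocycle, and it has no hydrogen. C9 carries one hydrogen and the methylene group at the other end of the chain of three methylene groups that closes the carbocycle. The furan ring sits on C1 alone, and the hydrogen on C9 alone, so the two ends of the alkene differ as drawn.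

Two new bonds form in this step. C7-C1 forms, joining the ester-bearing carbon to the furan-bearing carbon. S5-C9 forms, joining the sulfur to the carbon that bears the hydrogen. C1-C9 drops to a single bond. C7-N3, drawn as a triple bond in the nitrile sulfide, is drawn as a double bond in the product.

The product `COC(=O)[C:7]1=[N:3][S:5][C@@H:9]2CCC[C@:1]12c1ccoc1` is bicyclic: a five-membered ring holding one nitrogen and one sulfur shares one bond with the five-membered carbocycle. Its heteroatom ring runs C7, N3, S5, C9, C1 and back to C7, and the shared bond is C1-C9. C1 now has four carbon neighbours: C7, C9, a methylene group and the furan ring. C9 has S5, C1, a methylene group and its hydrogen. The ester group stays on C7, and the formal charges on N3 and S5 are gone. The drawing marks C1 and C9 as stereocentres.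

What the structures give is connectivity; energies, distances and the course of the bonds come from the calculation, which traced the path from the saddle point down to both ends.

Counted from the complex of the two partners, the energies are electronic, at B3LYP-D3(BJ)/def2-SVP in the gas phase; how far a bond has come is measured by the share made of its change in Wiberg bond order from end to end of the path. 13.4 kcal/mol is the barrier, -35.9 kcal/mol the reaction energy. The saddle point in numbers: C7-C1 2.25 Å (bond order 0.27) and S5-C9 2.69 Å (bond order 0.28). The 410 steps of its class, computed alike, have a median of 27% for how far the two forming bonds have come at the saddle point, and eight of ten lie between 22% and 32%; here it is 29% on the mean: this step lies inside that span. These steps split at their median reaction energy, -33.6 kcal/mol: the more downhill half has its saddle points at a median of 26%, the other half at 29%: in this class the bonds have come less far at the saddle points of the more downhill steps; this step is of the more downhill half. Three classes computed alike, in the order of their median reaction energies, each with that median and with the median of how far the bonds have come at its saddle points: this step's own class, 410 steps: -33.6 kcal/mol, 27%; 32 steps of the kind a cycloreversion of a primary ozonide to a carbonyl oxide and a carbonyl compound: -10.1 kcal/mol, 54%; 45 steps of the kind a loss of dihydrogen from a cyclohexa-1,4-diene to an arene: -3.4 kcal/mol, 47%. Within 5 points of the median of this step's class: there lie eight of ten or more of its steps, and so much a next step of the class has to allow for; less far the more downhill that next step is. This step's reaction energy is better taken from ωB97M-V/def2-TZVP, which on the same geometries gives -48.2 kcal/mol. At ωB97M-V/def2-TZVP the median reaction energy for this step's class would be about -44 kcal/mol in place of -33.6 kcal/mol.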